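`[CoH:5]<-1(<-[P:3](c2ccccc2)(c2ccccc2)c2ccccc2)(<-[C-]#[O+])(<-[CH:2](=[CH2:4]1)[C@]1(C)[C@@]2(C(OC1)=O)C(=O)C=C(O2)[C@@H](CC)C)<-[C-]#[O+]`

Co5 stays attached to C4 on both sides of the step, and C2 keeps its lactone ring and furanone ring, joined at a shared carbon. The branched butyl group on the furanone ring and the methyl group on the lactone ring also stay as drawn. `[CoH:5]<-1(<-[P:3](c2ccccc2)(c2ccccc2)c2ccccc2)(<-[C-]#[O+])(<-[CH:2](=[CH2:4]1)[C@]1(C)[C@@]2(C(OC1)=O)C(=O)C=C(O2)[C@@H](CC)C)<-[C-]#[O+]>>[Co:5]([CH2:4][CH2:2][C@@]1(C)COC(=O)[C@@]21OC([C@H](C)CC)=CC2=O)(<-[C-]#[O+])(<-[C-]#[O+])<-[P:3](c1ccccc1)(c1ccccc1)c1ccccc1`. The change drawn is an insertion of an alkene into a cobalt-hydrogen bond that gives the linear alkyl. An arrow marks a ligand atom that lends electrons to the metal, and arrows from neighbouring carbons stand for one side-on hold. The ligands on Co5 at the start include triphenylphosphine and two carbon monoxide ligands. The alkene starts lined up with the bond from Co5 to H5. At the start P3 stands opposite H5 on Co5, and at the end it stands beside H5. At the end H5 and C2 are held by Co5 in an agostic contact that is not drawn. The source of the structures and energies is OrbMol v2, a neural network potential; OrbMol v2 aims to copy ωB97M-V/def2-TZVPD, and a small network trained at this level on similar steps corrected geometries and energies alike. All three points were treated as singlets.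

The forecaster had the drawing, the kind of step, the method and a note on the starting form, and no number. The forecaster reasoned that H5 had to migrate to C2, the alkene carbon beside the crowded quaternary ring carbon, while Co5 kept its hold on C4. It judged that delivery to this hindered carbon was not especially easy, yet it reasoned that a small hydride already in position needed little reorganisation. It reasoned that the strongly donating phosphine weakened the bond from metal to hydrogen and that the carbonyl ligands kept the alkene electrophilic enough to accept the hydride. It therefore expected a modest barrier for a facile insertion, with the cost of the bulky group offset by the poor hold of that alkene on the metal in the starting form. It expected an unsaturated alkyl with an open site, perhaps eased by a weak agostic contact, and it judged that the new bonds and relieved strain helped the product while the drop in coordination number kept the reaction only mildly exothermic. It pictured an early saddle point, with the bond from metal to hydrogen only slightly stretched, the new bond to carbon still long and the hydrogen bridging weakly.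

The scale is gas-phase electronic energy, from the starting form. The step has a barrier of 1.7 kcal/mol. The barrier comes from a single initial conformer. For the barrier the forecast came to 9.0 kcal/mol, 7.3 kcal/mol too high. The step ends 8.2 kcal/mol below its start. The guess for the end minus the start, -4.0 kcal/mol, came out 4.2 kcal/mol too high.

C2-H5 forms while Co5-H5 and Co5-C2 turn into an agostic contact. How far has H5 travelled at the saddle point? At the transition state C2-H5 is 1.67 Å, in the second minimum 1.16 Å. The guess of 1.70 Å for C2-H5 at the saddle came out 0.03 Å too long. At the saddle point Co5-H5 stands at 1.49 Å; it is 1.47 Å in the first minimum and 1.78 Å in the second minimum. On Co5-H5 in the transition structure the forecaster offered 1.53 Å, which is 0.04 Å too long. Co5-C2 comes to 2.14 Å at the saddle point, against 2.22 Å in the first minimum and 2.24 Å in the second minimum. Co5-C4 goes from 2.09 Å in the transition state to 1.95 Å in the second minimum. C2-C4 runs from 1.36 Å in the first minimum to 1.40 Å at the saddle and to 1.50 Å in the second minimum. The angle C4-Co5-H5 is 90° in the transition structure, and at the transition state the angle Co5-H5-C2 comes to 85°.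

In one direction, forward or back, the barrier is near the method's error. Zero-point energy is missing from the electronic energies, while a hydrogen moves in this step. Forms with the ligands rearranged were not computed. No other reactive group of the molecule was examined. The drawing fixed which carbon ends on cobalt, and the calculation did not choose it.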